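`CC(C)C[C:3](=O)[O:1]/[CH:7]=[CH:8]\[CH:6]=[N:4]\C`

Read from the drawn structures, the step centres on C3, an acyl carbon that carries a carbonyl oxygen, the enol oxygen O1 and the one group that varies. In the isobutyl member this group is a methylene bearing a carbon with two methyl groups; in the (trimethylsilyl)methyl member it is a methylene bearing a silicon with three methyl groups. The isobutyl member is drawn as `CC(C)C[C:3](=O)[O:1]/[CH:7]=[CH:8]\[CH:6]=[N:4]\C>>CC(C)C[C:3](=O)[N:4](C)/[CH:6]=[CH:8]\[CH:7]=[O:1]`, and the (trimethylsilyl)methyl member starts from `C/[N:4]=[CH:6]/[CH:8]=[CH:7]\[O:1][C:3](=O)C[Si](C)(C)C`. N4, the imine nitrogen with its methyl group, stands at the other end of the chain from O1, linked through C6, C8 and C7. As drawn, N4-C3 forms and O1-C3 breaks, so the acyl group moves from oxygen to nitrogen. Along the chain, C7-O1 and C6-C8 each rise to a double bond, and N4-C6 and C8-C7 each drop to a single bond. The varied group thus stands on the atom that gains one bond and loses another, and its silicon or branching carbon lies two bonds from C3.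

From the structures one would expect any effect on C3 to be slight. The forecaster reasoned that the carbon-silicon bond would push electrons toward C3 and make that carbon a poorer target for N4. It reasoned that the long carbon-silicon bond would also keep the three methyl groups away from the reacting atoms and leave them more room. The forecaster judged that these two influences would pull against each other, and it thought both would be minor. It concluded that the two barriers would be about the same, with only a slight gap between them.

Energies are given in electronic energy at ωB97M-V/def2-TZVP//B3LYP-D3(BJ)/def2-SVP in the gas phase, unless something else is named, and a barrier is counted from the reactant at its lowest located minimum. The blind forecast that the two barriers would come out about the same does not hold: the barrier in electronic energy above the reactant at its lowest located minimum at ωB97M-V/def2-TZVP//B3LYP-D3(BJ)/def2-SVP in the gas phase for the isobutyl member, 15.2 kcal/mol, is lower than that for the (trimethylsilyl)methyl member, 16.7 kcal/mol. On the separation of the two barriers, the blind forecast of 0.6 kcal/mol for the gap between the two barriers in electronic energy above the reactant at its lowest located minimum at ωB97M-V/def2-TZVP//B3LYP-D3(BJ)/def2-SVP in the gas phase came out 0.9 kcal/mol too small. Set side by side, the barrier in electronic energy above the reactant at its lowest located minimum at ωB97M-V/def2-TZVP//B3LYP-D3(BJ)/def2-SVP in the gas phase of the isobutyl member lies 1.5 kcal/mol below that of the (trimethylsilyl)methyl member.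

Charges are IAO charges and bond orders are Wiberg bond orders in the IAO basis, at B3LYP-D3(BJ)/def2-SVP. Both bonds drawn as forming or breaking share C3, the atom that bears the varied group. The place to look is N4-C3 and O1-C3 at the transition state, and the charges on the three atoms these bonds join. The two members are about the same in the share of its change in bond order that N4-C3 has made, the share of its change in bond order that O1-C3 has made, the charge on N4, the charge on O1 and the charge on C3, all at the transition state. As for the place of the saddle point on the path, the transition state is early in both members.

The step ends in an amide that also carries an aldehyde group: `CC(C)CC(=O)N(C)/C=C\C=O` for the isobutyl member and `CN(/C=C\C=O)C(=O)C[Si](C)(C)C` for the (trimethylsilyl)methyl member. The reaction energy in electronic energy between the separate, relaxed molecules of the two sides at ωB97M-V/def2-TZVP//B3LYP-D3(BJ)/def2-SVP in the gas phase for the isobutyl member, -5.2 kcal/mol, is lower than that for the (trimethylsilyl)methyl member, -3.3 kcal/mol. Turning to the level of the geometries, the barrier in electronic energy above the reactant at its lowest located minimum at B3LYP-D3(BJ)/def2-SVP in the gas phase for the (trimethylsilyl)methyl member, 13.7 kcal/mol, is higher than that for the isobutyl member, 12.1 kcal/mol.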